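The labelled reaction is `CO[C@@H]1[C@@H](C)[C@:1]2(C)[N:6]=[CH:2][C@H:8]1[N:7]=[N:5]2>>CO[C@@H]1[C@@H](C)[C:1](C)=[N:6][CH:2]=[CH:8]1.[N:7]#[N:5]`. The step drawn here, read from left to right, is a retro-Diels-Alder loss of dinitrogen from the bicyclic adduct of an azine and an alkene.

The bonds to be broken are C1-N5 and N7-C8, and no bond is made between atoms that stand apart in the reactant; the other changes are changes of order among atoms already joined. The reactant, `CO[C@@H]1[C@@H](C)[C@:1]2(C)[N:6]=[CH:2][C@H:8]1[N:7]=[N:5]2`, is a single bicyclic molecule with two bridgehead carbons, C1 and C8, joined by three bridges of two atoms each. One bridge is the pair N5 and N7, doubly bonded to each other, with N5 attached to C1 and N7 attached to C8. Another is the pair N6 and C2, also doubly bonded to each other, with N6 attached to C1 and C2 attached to C8. The remaining bridge is a pair of saturated carbons: the one attached to C1 bears a methyl group, and the one attached to C8 bears a methoxy group. C1 carries a methyl group of its own, while C8 and C2 each carry one hydrogen. Any two bridges close a six-membered ring, so the reactant holds three such rings.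

Breaking C1-N5 and N7-C8 detaches N5 and N7 from the carbon skeleton, and the N5-N7 bond rises to a triple bond in dinitrogen, `N#N`. In the other bridges, C1-N6 rises to a double bond, C2-N6 drops to a single bond, and C8-C2 rises to a double bond. The organic product, `CO[C@H]1[CH:8]=[CH:2][N:6]=[C:1](C)[C@@H]1C`, is monocyclic: one six-membered ring with N6 as its sole nitrogen, where C1 now bears its methyl group at a double bond to N6, and C2 and C8 each bear one hydrogen at their shared double bond. C1 and C8 are no longer stereocentres.

Counted from the reactant at its lowest located minimum; in this class one molecule passes through the saddle point; all at B3LYP-D3(BJ)/def2-SVP, geometries and harmonic frequencies too, as an ideal gas at 298.15 K and 1 atm. Added here are the changes in zero-point energy and thermal enthalpy and the entropy term, which is minus the temperature times the change in entropy. 6.9 kcal/mol in electronic energy, 4.9 kcal/mol in free energy: a correction of -2.0 kcal/mol. By itself the entropy term is -0.5 kcal/mol: on one molecule's way to the saddle point, translation and nearly all rotation stay as they were. Over 214 counted reactions of the class: a median of -2.2 kcal/mol, -2.4 kcal/mol to -1.9 kcal/mol for four in five; here it lies inside that range. A margin of 0.3 kcal/mol around the electronic barrier less 2.2 kcal/mol took in at least four in five of these reactions: keep it for a further reaction. Here: 4.7 kcal/mol with the median correction, 4.9 kcal/mol by the calculation: 0.2 kcal/mol apart, inside the margin.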